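`C/[N:7]=[CH:9]/[O:3][C:5](=O)c1ccc(C#N)cc1`

Take the two bonds that have to be made and broken, N7-C5 and O3-C5, and read them off the step as drawn: `C/[N:7]=[CH:9]/[O:3][C:5](=O)c1ccc(C#N)cc1>>C[N:7]([CH:9]=[O:3])[C:5](=O)c1ccc(C#N)cc1`. As drawn, from left to right, this step is a Mumm rearrangement. What do you have on the left? An open-chain molecule with a double bond between N7 and C9, and with O3 on C9 linking that carbon to the carbonyl carbon C5. N7 carries a methyl group, and C9 carries one hydrogen. C5 is the carbon of an aroyl group: it has its own carbonyl oxygen and a benzene ring, and that ring bears a cyano group para to C5. What do you have on the right? An imide, in which N7 is bonded to two carbonyl carbons, C5 and C9, and to its methyl group; O3 is the oxygen of the formyl group at C9. Which bond is new on the product side? N7-C5 forms. Which bond is gone? O3-C5 breaks. And what happens between the atoms of the chain? C9-O3 rises to a double bond and C9-N7 drops to a single bond. You will see that O3 and N7 are both bonded to C9 on each side of the arrow, and the aroyl group passes between these two neighbours of one carbon. You count the same atoms on both sides, and neither side carries a formal charge. A reaction energy here is the product side's energy less the reactant side's, taken between the reactant and the product, each at its lowest located minimum; everything here is at B3LYP-D3(BJ)/def2-SVP in the gas phase, the geometries and harmonic frequencies too; in this class one molecule becomes another. The electronic reaction energy of this step, -19.0 kcal/mol, becomes -18.1 kcal/mol with zero-point energy: the correction amounts to +0.9 kcal/mol. Every vibration keeps some energy even at absolute zero, its zero-point energy; as many molecules leave as entered, and what changes is how stiff the vibrations are. Class aside, over 14,077 computed steps in which one molecule becomes another, none larger than 26 non-hydrogen atoms, the corrections centre on a median of 0.0 kcal/mol, with four in five between -0.9 kcal/mol and +1.8 kcal/mol; where no class is known, nothing is added to the electronic reaction energy; keep a margin of 1.8 kcal/mol. For the 147 steps counted in this class alone the correction has a median of +0.9 kcal/mol and spans +0.4 kcal/mol to +1.1 kcal/mol in four cases of five; this step lies inside that range. The finer rule puts the reaction energy with zero-point energy of a further step of the class at its electronic reaction energy plus 0.9 kcal/mol, margin 0.5 kcal/mol, as far as that range reaches from the median; a margin here is on the correction alone, not on the reaction energy's own accuracy. Here the rule by the count of molecules leaves -19.0 kcal/mol as it stands, and the calculation gives -18.1 kcal/mol: a gap of 0.9 kcal/mol, inside that rule's margin of 1.8 kcal/mol. The class's rule on this step: -19.0 kcal/mol plus 0.9 kcal/mol gives -18.1 kcal/mol, which is the computed value to the tenth; of the two the class's rule lands nearer.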